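In `C/[C:2](N)=[C:3](/N)[C:5](=O)[C:6]#N>>C[C:2]1(N)[C:5](=O)[C:3]1(N)[C:6]#N`, an amino group sits on each end of the carbon-carbon double bond, C2 and C3. C2 carries a methyl group as well. C3 carries C5, a carbonyl carbon, and C5 in turn carries the cyano group through its carbon, C6. Its class: steps of two public data sets, computed anew, in which bonds between the same elements form, break and change their order in the same pattern.

What is the reactant, then? It is a single open-chain molecule with no ring and no formal charge. The carbonyl carbon C5 stands between the double bond and the cyano group, bonded to C3, to C6 and to its oxygen. Both amino groups are drawn with two hydrogens on nitrogen and no other substituent.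

Which bonds must change to reach the product? Two bonds form and one breaks. C5-C2 forms between the carbonyl carbon and the methyl-bearing end of the double bond. C3-C6 forms between the other end of the double bond and the cyano carbon. C5-C6 breaks, which takes the cyano group off the carbonyl carbon. The C3-C2 double bond drops to a single bond. C5-C3 is drawn as a single bond on both sides of the arrow. The triple bond of the cyano group, the carbonyl double bond and both amino groups are drawn unchanged, and no hydrogen changes its atom.

What is new in the product? It is a cyclopropanone, with a ring of three carbons. C3 now bears an amino group and the cyano group, C2 an amino group and the methyl group, and C5 between them holds the carbonyl oxygen.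

The geometries come from B3LYP-D3(BJ)/def2-SVP; the barriers, electronic energies in the gas phase, count from the minimum at the reactant end of the path. At B3LYP/def2-SVP this step's barrier is 87.7 kcal/mol, at B3LYP-D3(BJ)/def2-SVP 88.7 kcal/mol: a move by +1.0 kcal/mol. That move has a median of -0.5 kcal/mol in its class (256 steps computed alike) and runs from -1.8 kcal/mol to +0.2 kcal/mol in eight of ten: this step lies over the upper end of that span. Between B3LYP/def2-SVP and B3LYP-D3(BJ)/def2-SVP the class's median move is small, -0.5 kcal/mol: on a next step of this class computed alike it is the allowance that counts: 1.3 kcal/mol around the barrier at B3LYP/def2-SVP with the median added, as in eight of ten or more of these steps. This step's own sum, 87.2 kcal/mol, misses its barrier at B3LYP-D3(BJ)/def2-SVP by 1.5 kcal/mol: more than the allowance; without the median added the miss is 1.0 kcal/mol; this step is itself among the 256 steps counted.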